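`[N-:8]=[N+:7]=[O:9].c1coc([C:1]#[CH:4])n1`

Two new bonds have to be made, O9-C1 and N8-C4. A sceptic starts by reading the drawing: `[N-:8]=[N+:7]=[O:9].c1coc([C:1]#[CH:4])n1>>c1coc(-[c:1]2[o:9][n:7][n:8][cH:4]2)n1`.

The step drawn here, read from left to right, is a 1,3-dipolar cycloaddition of nitrous oxide to an alkyne.

Check the atoms one by one. In `[N-:8]=[N+:7]=[O:9]` the three atoms form an open chain, N8 bonded to N7 and N7 bonded to O9, with a negative formal charge on N8 and a positive one on N7. In `[CH:4]#[C:1]c1ncco1` C1 carries the five-membered ring with its oxygen and nitrogen, C4 carries the hydrogen, and C1-C4 is drawn as a triple bond. The drawing pairs the ends of the chain with the two carbons: O9 goes to C1, the carbon bearing the ring, and N8 goes to C4, the carbon bearing the hydrogen. The new ring on the right counts five atoms: C1, O9, N7, N8 and C4, in that order around it. O9-N7, N7-N8 and C1-C4 each stand in that ring as well, so the drawing shows two bonds formed and none broken. The ring on C1 is drawn alike on both sides.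

The drawing stops there; energies and bond lengths have to come from the calculation. The setting, unless another is named: electronic energy, B3LYP-D3(BJ)/def2-SVP, the gas phase, with a barrier measured from the complex of the two partners. By bond order is meant the Wiberg bond order in the IAO basis, by charge the IAO charge.

How long are O9-C1 and N8-C4 where the stretch opens? 2% into the stretch of the path in which the bonds change, the electronic energy at B3LYP-D3(BJ)/def2-SVP in the gas phase stands at 16.7 kcal/mol above the complex of the two partners; O9-C1 is 2.47 Å long (bond order 0.05), N8-C4 is 2.34 Å long (0.08).

Where on that stretch does the transition state lie? 32% of the stretch of the path in which the bonds change lies before the transition state.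

Does that position count as early or late? Early or late is judged here by the bond orders: on average the two forming bonds have come 27% of their way at the transition state (early under 40%, late over 60%), which makes it early; the place on the way, in per cent of the stretch, is a second measure.

How high is that saddle point? The calculation gives a 27.1 kcal/mol barrier above the complex of the two partners, in electronic energy at B3LYP-D3(BJ)/def2-SVP in the gas phase. A second level gives a 31.7 kcal/mol barrier above the complex of the two partners, in electronic energy at ωB97M-V/def2-TZVP//B3LYP-D3(BJ)/def2-SVP in the gas phase.

Do O9-C1 and N8-C4 change together, or one after the other? Along the path O9-C1 lags behind N8-C4.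

Where exactly does each of the two pass the midpoint of its change? N8-C4 reaches half of its change at 44% of the stretch of the path in which the bonds change; O9-C1 reaches half of its change at 62% of that stretch.

What do O9-C1 and N8-C4 look like at the close of the stretch? 96% into the stretch of the path in which the bonds change, the electronic energy at B3LYP-D3(BJ)/def2-SVP in the gas phase stands at 29.1 kcal/mol below the complex of the two partners; O9-C1 is 1.47 Å long (bond order 1.03), N8-C4 is 1.40 Å long (1.22).

The path goes on beyond the point at 96% of that stretch: the energy there is still 13.1 kcal/mol above the minimum at the product end of the path. The step carries a -42.2 kcal/mol reaction energy between the minima at the two ends of the path, in electronic energy at B3LYP-D3(BJ)/def2-SVP in the gas phase.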